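In `CC(C)[C@:6]1(C)[O:9][O:8][O:7][CH2:5]1>>[O:7]=[CH2:5].CC(C)/[C:6](C)=[O+:9]/[O-:8]`, C6-C5 and O8-O7 break, while C6-O9 and O7-C5 each rise to a double bond. The step drawn here, read from left to right, is a cycloreversion of a primary ozonide to a carbonyl oxide and a carbonyl compound. The reactant `CC(C)[C@@:6]1(C)[CH2:5][O:7][O:8][O:9]1` is a five-membered ring of two carbon atoms and a chain of three oxygen atoms. In this ring, C6 is a stereocentre that carries a methyl group and an isopropyl group, and C5 is a methylene carbon. Two molecules stand on the product side. One is formaldehyde `[CH2:5]=[O:7]`, built from C5, O7 and the two hydrogens of the methylene carbon. The other is the carbonyl oxide `C/[C:6](=[O+:9]\[O-:8])C(C)C`, in which O9 carries a formal positive charge and the terminal O8 a formal negative charge. As drawn, O8 stands cis to the methyl group and trans to the isopropyl group. The stereocentre at C6 is gone on the product side. A reaction energy is the difference between the separate, relaxed molecules of the two sides; only the level of the energy changes: the geometries are those of B3LYP-D3(BJ)/def2-SVP; all energies are electronic energies in the gas phase. For this step the calculation gives a reaction energy of 0.6 kcal/mol at M06-2X/def2-TZVP and of 1.5 kcal/mol at ωB97M-V/def2-TZVP; the shift is +0.9 kcal/mol. Among the 31 steps counted for this class, shifts run from +0.4 kcal/mol to +1.1 kcal/mol in eight cases of ten, with a median of +0.8 kcal/mol; among those counted, this step lies inside that span. As to a further step of the class, add 0.8 kcal/mol to the value at M06-2X/def2-TZVP, and the result estimates its reaction energy at ωB97M-V/def2-TZVP, give or take 0.4 kcal/mol, as far as that span reaches from the median; what the margin covers is the shift's spread among the counted steps, not the error of either level. This step by the rule: 0.6 kcal/mol plus 0.8 kcal/mol comes to 1.4 kcal/mol, where ωB97M-V/def2-TZVP gives 1.5 kcal/mol; the difference, 0.1 kcal/mol, is inside the margin.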